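`C[C:5]1(C)[CH:3]=[CH:4][CH:9]=[CH:7][S:2]1>>C[C:5](C)=[CH:3]/[CH:4]=[CH:9]\[CH:7]=[S:2]`

`C[C:5]1(C)[S:2][CH:7]=[CH:9][CH:4]=[C:3]1[N+](=O)[O-]>>C[C:5](C)=[C:3]([N+](=O)[O-])/[CH:4]=[CH:9]\[CH:7]=[S:2]`

The two reactions shown share their class: either one, taken from left to right as drawn, is a six-electron ring opening of a 2H-thiopyran, in which the bond from sulfur to the saturated ring carbon breaks, to an open-chain thiocarbonyl compound with a cis middle double bond.

Both members have on the left-hand side a six-membered ring of one sulfur atom and five carbon atoms, with two methyl groups on the saturated carbon. On the right-hand side of each stands an open chain, with the carbon bearing the two methyl groups at one end and the sulfur atom at the other. The labels are the same in the two members: sulfur is S2, the saturated ring carbon is C5, and the ring runs from C5 through C3, C4, C9 and C7 back to S2. The change between the two sides is also the same. S2-C5 breaks, which opens the ring. S2-C7 rises to a double bond, C5-C3 rises to a double bond, and C4-C9 rises to a double bond. C3-C4 drops to a single bond, and C9-C7 drops to a single bond. The one group that differs stands on C3: the hydrogen member has a hydrogen atom there, the nitro member a nitro group, attached through its nitrogen. On the left-hand side of the nitro member the group sits on C3, an atom whose bonds change: it is one end of the C3-C4 double bond and the neighbour of C5, which is one end of the bond that breaks. On the right-hand side the group sits on the same atom, now one end of the C5-C3 double bond.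

Structures are not part of the comparison: reactants and products are those optimised at B3LYP-D3(BJ)/def2-SVP for both levels; reaction energies are ranked with their signs, the more negative being the lower, and not ranked at 1.0 kcal/mol or less apart; either member's reaction energy is a difference between the reactant and the product, each at its lowest located minimum: right-hand side less left-hand side; neither the kind of energy nor the medium changes: each number is an electronic reaction energy in the gas phase. At B3LYP-D3(BJ)/def2-SVP, 10.9 kcal/mol is computed as the reaction energy of the hydrogen member, 20.9 kcal/mol as that of the nitro member; the hydrogen member's reaction energy is the lower of the two, by 10.0 kcal/mol. At B3LYP-D3(BJ)/def2-TZVP the reaction energy of the hydrogen member is 10.0 kcal/mol and that of the nitro member 20.9 kcal/mol; the two differ by 10.9 kcal/mol, with the hydrogen member the lower. The nitro member's reaction energy less the hydrogen member's equals the energy of an exchange on paper, in which the nitro member's reaction runs forwards and the hydrogen member's backwards. From B3LYP-D3(BJ)/def2-SVP to B3LYP-D3(BJ)/def2-TZVP, -0.9 kcal/mol is the shift of the hydrogen member's reaction energy and 0.0 kcal/mol that of the nitro member's; the difference reads +10.0 kcal/mol at B3LYP-D3(BJ)/def2-SVP and +10.9 kcal/mol at B3LYP-D3(BJ)/def2-TZVP and so changes by 0.9 kcal/mol. For 263 pairs from 242 reactions of the class, the median sizes are 0.6 kcal/mol for the shift of a reaction energy and 0.4 kcal/mol for the change of a difference; in eight pairs out of ten the change stays at 0.7 kcal/mol or less; for the 222 pairs that can be ranked at B3LYP-D3(BJ)/def2-SVP, the ranking at B3LYP-D3(BJ)/def2-TZVP is the same in 216, reversed in none and too close to call in 6; this pair is part of that count. Given a further pair from this class, estimate the difference at B3LYP-D3(BJ)/def2-TZVP by the one at B3LYP-D3(BJ)/def2-SVP; eight times out of ten the two lie within 0.7 kcal/mol; of the 222 ranked pairs the ranking survives in 216; one reaction energy alone shifts by 0.6 kcal/mol in the median, more than the 0.4 kcal/mol of a difference but short of double; what is measured is the change of level, not the error of either level. This pair's own difference changes by 0.9 kcal/mol between the two settings, outside the rule's 0.7 kcal/mol; the hydrogen member stays the lower member, at B3LYP-D3(BJ)/def2-SVP and at B3LYP-D3(BJ)/def2-TZVP.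

How often such an estimate holds was counted on some computed cases of the class; for further cases it may hold less often.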